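`C1CCC([C@@H:7]([CH:4]=[CH2:9])[S:8][C:2]#[N:5])C1>>C1CCC(/[CH:7]=[CH:4]/[CH2:9][N:5]=[C:2]=[S:8])C1`

`CC(=O)c1ccc([C@@H:7]([CH:4]=[CH2:9])[S:8][C:2]#[N:5])cc1>>CC(=O)c1ccc(/[CH:7]=[CH:4]/[CH2:9][N:5]=[C:2]=[S:8])cc1`

As drawn, from left to right, either reaction is a [3,3]-sigmatropic rearrangement of an allylic cyanate or thiocyanate to an isocyanate or isothiocyanate.

What stays the same in both reactions is the reacting unit and its labels. In the cyclopentyl member and the 4-acetylphenyl member alike, C7 is a stereocentre bearing one hydrogen, a vinyl group made up of C4 and C9, and a thiocyanate group in which S8 is joined to C2 and C2 is triply bonded to N5. The reacting atoms make up one open chain: C9, C4, C7, S8, C2, N5. The N5-C9 bond forms and the S8-C7 bond breaks. The C4-C9 bond drops to a single bond, and the C7-C4 and C2-S8 bonds each rise to a double bond; N5-C2 is drawn triple in each reactant and double in each product.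

The one group that is changed is the substituent on C7. In the cyclopentyl member it is a saturated five-membered carbon ring joined through one ring carbon; in the 4-acetylphenyl member it is a benzene ring with an acetyl group para to the ring carbon bonded to C7. This group stands directly on a reacting atom, the one at which the S8-C7 bond breaks. Each product is an allylic isothiocyanate with N5 on the methylene carbon C9, its new alkene drawn trans, and C7 is a stereocentre in neither product.

The zero of both barriers is the reactant at its lowest located minimum; the level B3LYP-D3(BJ)/def2-SVP and the gas phase apply to every barrier here; gaps of 1.0 kcal/mol or less are left uncalled; the geometries come from B3LYP-D3(BJ)/def2-SVP for both kinds of energy, the harmonic frequencies from the same level; zero-point-corrected means that the zero-point energy of the harmonic vibrations is added to the electronic energy. In electronic energy, the cyclopentyl member has a barrier of 16.3 kcal/mol and the 4-acetylphenyl member one of 12.1 kcal/mol; the gap is 4.2 kcal/mol, and the lower barrier is the 4-acetylphenyl member's. The barriers in the zero-point-corrected energy are 16.0 kcal/mol for the cyclopentyl member and 12.0 kcal/mol for the 4-acetylphenyl member; between the two lies a gap of 4.0 kcal/mol, the 4-acetylphenyl member being the lower. Going from electronic energy to the zero-point-corrected energy, the barrier of the cyclopentyl member moves by -0.3 kcal/mol, that of the 4-acetylphenyl member by -0.1 kcal/mol; with its sign, as the 4-acetylphenyl member's barrier less the cyclopentyl member's, the gap reads -4.2 kcal/mol and then -4.0 kcal/mol: a move of 0.2 kcal/mol. With 206 pairs of 148 reactions of this class counted, the sizes of the moves have these medians: 1.1 kcal/mol for a barrier, 0.2 kcal/mol for a gap; for eight of ten gaps the move is 0.3 kcal/mol or less; of the 141 pairs whose gap is called in electronic energy, the order in the zero-point-corrected energy is the same in 138, the reverse in none and too close to call in 3; this pair is one of those counted. With a further pair of the class in view, the gap in the zero-point-corrected energy is usually found within 0.3 kcal/mol of the gap in electronic energy; a single barrier is another matter: its median move, 1.1 kcal/mol, is at least twice the gap's, 0.2 kcal/mol; how true the harmonic treatment is lies outside these numbers. This pair's gap moves by 0.2 kcal/mol, within the allowance of 0.3 kcal/mol; the pair's order holds: the 4-acetylphenyl member has the lower barrier in electronic energy and in the zero-point-corrected energy.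

How often such an estimate holds was counted on some computed cases of the class; for further cases it may hold less often.

On the same geometries the more reliable ωB97M-V/def2-TZVP gives electronic barriers of 24.8 kcal/mol for the cyclopentyl member and 22.7 kcal/mol for the 4-acetylphenyl member.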